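Two bonds have to be made in `C[CH:1]=[N+:3]=[N-:7].C/[CH:6]=[CH:9]\C=O>>C[C@H:1]1[N:3]=[N:7][C@@H:9](C=O)[C@H:6]1C`: C1-C6 and N7-C9. C1 bears a methyl group, and so does C6, while C9 bears the carbonyl group. C1-N3 drops to a single bond, and C6-C9 drops to a single bond. No atom leaves either molecule. The product is a five-membered ring of C1, N3, N7, C9 and C6.

As drawn, from left to right, this step is a 1,3-dipolar cycloaddition of a diazo compound to an alkene.

The saddle point and the minima on both sides were optimised at B3LYP-D3(BJ)/def2-SVP, and each of the other levels is a single point on those geometries. At the saddle point the reacting atoms form a ring of five atoms. The arrangement there is s-cis: the non-reacting carbonyl group on C9 has its oxygen on the same side of its bond to C9 as the double bond C6-C9.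

Those structures stay fixed in all that comes now. What does passing to another level do to the barrier of this one saddle point, and by how much? And what does it do to the reaction energy?

Here the level is B3LYP-D3(BJ)/def2-SVP in the gas phase, energies are told in electronic energy and a barrier is measured from the separated molecules, save where something else is named.

Take first the level that keeps the basis set of the geometry's own level: set against B3LYP-D3(BJ)/def2-SVP, PBE0-D3(BJ)/def2-SVP//B3LYP-D3(BJ)/def2-SVP moves the barrier, counted from the separated molecules, by 0.5 kcal/mol: the two values count as about the same; both barriers are in electronic energy in the gas phase. Then comes its companion with the other basis set: set against B3LYP-D3(BJ)/def2-SVP, PBE0-D3(BJ)/def2-TZVP//B3LYP-D3(BJ)/def2-SVP moves the barrier, counted from the separated molecules, by 0.8 kcal/mol: the two values count as about the same; both barriers are in electronic energy in the gas phase. Two further levels remain. For the one, set against B3LYP-D3(BJ)/def2-SVP, M06-2X/6-311+G(d,p)//B3LYP-D3(BJ)/def2-SVP raises the barrier, counted from the separated molecules, by 1.7 kcal/mol; both barriers are in electronic energy in the gas phase. For the other, set against B3LYP-D3(BJ)/def2-SVP, ωB97X-D/6-311+G(d,p)//B3LYP-D3(BJ)/def2-SVP raises the barrier, counted from the separated molecules, by 3.0 kcal/mol; both barriers are in electronic energy in the gas phase.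

With the shifts told, the barriers themselves can stand in the same order of levels. Where the structures were found, the calculation gives a barrier of 5.6 kcal/mol at B3LYP-D3(BJ)/def2-SVP in the gas phase, in electronic energy, above the separated molecules. The level with the basis set unchanged has a barrier of 5.1 kcal/mol at PBE0-D3(BJ)/def2-SVP//B3LYP-D3(BJ)/def2-SVP in the gas phase, in electronic energy, above the separated molecules. Its companion has a barrier of 6.4 kcal/mol at PBE0-D3(BJ)/def2-TZVP//B3LYP-D3(BJ)/def2-SVP in the gas phase, in electronic energy, above the separated molecules. Then comes a barrier of 7.3 kcal/mol at M06-2X/6-311+G(d,p)//B3LYP-D3(BJ)/def2-SVP in the gas phase, in electronic energy, above the separated molecules. The series closes with a barrier of 8.6 kcal/mol at ωB97X-D/6-311+G(d,p)//B3LYP-D3(BJ)/def2-SVP in the gas phase, in electronic energy, above the separated molecules.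

Now the two ends of the path: how do the separated molecules stand against the ring? The same order of levels opens with a reaction energy of -29.2 kcal/mol at B3LYP-D3(BJ)/def2-SVP in the gas phase, in electronic energy, between the separate, relaxed molecules of the two sides. Next stands a reaction energy of -37.6 kcal/mol at PBE0-D3(BJ)/def2-SVP//B3LYP-D3(BJ)/def2-SVP in the gas phase, in electronic energy, between the separate, relaxed molecules of the two sides. Its companion has a reaction energy of -36.1 kcal/mol at PBE0-D3(BJ)/def2-TZVP//B3LYP-D3(BJ)/def2-SVP in the gas phase, in electronic energy, between the separate, relaxed molecules of the two sides. Then comes a reaction energy of -37.2 kcal/mol at M06-2X/6-311+G(d,p)//B3LYP-D3(BJ)/def2-SVP in the gas phase, in electronic energy, between the separate, relaxed molecules of the two sides. The series closes with a reaction energy of -37.0 kcal/mol at ωB97X-D/6-311+G(d,p)//B3LYP-D3(BJ)/def2-SVP in the gas phase, in electronic energy, between the separate, relaxed molecules of the two sides.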